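`F[C:4][F:7].FC(F)(F)OC[C:6]#[CH:5]`

Two bonds to make, C4-C5 and C4-C6, both at the carbene carbon C4: `F[C:4][F:7].FC(F)(F)OC[C:6]#[CH:5]>>FC(F)(F)OC[C:6]1=[CH:5][C@:4]1(F)[F:7]`. The step drawn here, read from left to right, is an addition of a singlet carbene to an alkyne (a cyclopropene forms). One reactant is difluorocarbene, `F[C:4][F:7]`, a single carbon, C4, carrying F7 and a second, unlabelled fluorine. The other reactant is `[CH:5]#[C:6]COC(F)(F)F`, a terminal alkyne with its triple bond between C5 and C6. C5 is the terminal carbon and bears one hydrogen. C6 bears a methylene group, whose other bond goes to an ether oxygen, and that oxygen carries a trifluoromethyl group. The right side is one molecule, `FC(F)(F)OC[C:6]1=[CH:5][C:4]1(F)[F:7]`. Its three-membered ring holds C4 with both fluorines, C5 with its hydrogen, and C6 with the methylene group. No bond between two atoms is gone on the product side. C5-C6 is drawn triple on the left and double on the right, where it is the ring's double bond. C4 has two bonds in the carbene, both to fluorine, and four in the product, two to fluorine and two to ring carbons. Each reaction energy is taken between the separate, relaxed molecules of the two sides; the comparison is of electronic energies in the gas phase; one set of geometries, optimised at B3LYP-D3(BJ)/def2-SVP, serves both levels. The reaction energy of this step is -57.4 kcal/mol at B3LYP-D3(BJ)/def2-SVP, -51.0 kcal/mol at ωB97M-V/def2-TZVP; the shift is +6.4 kcal/mol. For this class (239 counted steps), the shift has a median of +6.1 kcal/mol, eight of ten from +5.0 kcal/mol to +7.3 kcal/mol; this step is among those counted and lies inside that span. As to a further step of the class, the reaction energy at ωB97M-V/def2-TZVP is estimated as the one at B3LYP-D3(BJ)/def2-SVP plus 6.1 kcal/mol, with a margin of 1.2 kcal/mol (how far that span reaches from its median); such a margin covers the move from one level to the other and says nothing of the error left at the second. Applied to this step, the rule turns -57.4 kcal/mol into -51.3 kcal/mol (plus 6.1 kcal/mol); at ωB97M-V/def2-TZVP the calculation gives -51.0 kcal/mol, 0.3 kcal/mol away, inside the margin.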